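`Brc1ccc([NH2+:3][BH3-:9])cc1.C[C:2](C(F)(F)F)=[O:8]>>Brc1ccc([NH:3][BH2:9])cc1.C[C@H:2](C(F)(F)F)[OH:8]`

`C1CC([NH2+:3][BH3-:9])C1.C[C:2](C(F)(F)F)=[O:8]>>C1CC([NH:3][BH2:9])C1.C[C@H:2](C(F)(F)F)[OH:8]`

The pair shown is made of two reactions of a single class: from left to right as drawn, a transfer of two hydrogens from an amine borane to a carbonyl group each time.

Both members have the same ketone on the left-hand side: its carbonyl carbon C2 carries a methyl group and a trifluoromethyl group and is double-bonded to O8. Beside it stands an amine borane, with N3 bonded to B9, the hydrogen H3 on N3 and the hydrogen H9 among the three on B9; N3 bears a formal plus charge and B9 a formal minus charge. On the right-hand side stand an aminoborane, whose N3 and B9 carry no formal charge, and an alcohol with a stereocentre at C2. Two bonds are new there, H3-O8 and H9-C2, and two are gone, H3-N3 and B9-H9. C2-O8 drops to a single bond.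

The one group that changes is the group on N3. In the 4-bromophenyl member it is a benzene ring of six carbons, bonded to N3 through one ring carbon, with a bromine on the ring carbon opposite. In the cyclobutyl member it is a saturated ring of four carbons, also bonded to N3 through one ring carbon. On both sides of each reaction this group sits directly on N3, an atom whose bonds change, and its attached carbon is two bonds from B9. The group and the atoms C2 and O8 stand in separate molecules on both sides.

The reaction energies compared are electronic ones, from the single level B3LYP-D3(BJ)/def2-SVP; a reaction energy is, for both members, the difference between the separate, relaxed molecules of the two sides, left-hand side subtracted from right-hand side; the four numbers rest on the structures optimised in the gas phase; which member has the lower, that is the more negative, reaction energy is said only for differences above 1.0 kcal/mol.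

The 4-bromophenyl member has a reaction energy of -31.9 kcal/mol in the gas phase, the cyclobutyl member one of -26.4 kcal/mol: a difference of 5.5 kcal/mol, and the 4-bromophenyl member lies lower.

In a conductor-like polarizable continuum model of acetonitrile the reaction energy of the 4-bromophenyl member is -23.2 kcal/mol and that of the cyclobutyl member -17.9 kcal/mol, so that the 4-bromophenyl member lies 5.3 kcal/mol lower.

Subtracting the 4-bromophenyl member's reaction energy from the cyclobutyl member's gives the energy of a formal exchange: the cyclobutyl member's reaction forwards, the 4-bromophenyl member's backwards.

Putting the conductor-like model of acetonitrile in place of the gas phase shifts the 4-bromophenyl member's reaction energy by +8.7 kcal/mol and the cyclobutyl member's by +8.5 kcal/mol; the difference was +5.5 kcal/mol and becomes +5.3 kcal/mol: a change of 0.2 kcal/mol.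

For 271 pairs from 249 reactions of the class, the median shift of a reaction energy is 10.4 kcal/mol in size, the median change of a difference 0.6 kcal/mol; eight in ten differences change by 1.3 kcal/mol or less; of 198 pairs with a lower member in the gas phase, that member is still the lower in the conductor-like model of acetonitrile in 183, the other one in 1, and the call is too close in 14; this pair was itself counted.

Given a further pair from this class, no correction is applied: the difference in the gas phase is taken over in the conductor-like model of acetonitrile, and eight times out of ten that misses by 1.3 kcal/mol or less; the ranking is kept in 183 of 198 ranked pairs; single reaction energies are shifted at least twice as much, 10.4 kcal/mol against 0.6 kcal/mol in the median; whether the continuum model is right in itself, these counts do not say.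

This pair: a change of 0.2 kcal/mol in the difference, within the 1.3 kcal/mol that covers eight pairs in ten; the 4-bromophenyl member stays the lower member, in the gas phase and in the conductor-like model of acetonitrile.

How often such an estimate holds was counted on some computed cases of the class; for further cases it may hold less often.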